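`C[C:6]1=[C:5](Oc2ccccc2)[C@H:9]2CC[C@@H:8]1[C:7]2=[O:2]>>C[C:6]1=[CH:8]CC[CH:9]=[C:5]1Oc1ccccc1.[C-:7]#[O+:2]`

`C[C:6]1=[C:5](c2ccccc2)[C@@H:9]2CC[C@H:8]1[C:7]2=[O:2]>>C[C:6]1=[CH:8]CC[CH:9]=[C:5]1c1ccccc1.[C-:7]#[O+:2]`

One class holds both reactions shown: taken from left to right as drawn, either one is a cheletropic loss of carbon monoxide from a cyclic ketone to a diene.

The single change between the two structures is the group on C5: the phenoxy member carries a phenoxy group there, the phenyl member a phenyl group. In the phenoxy member an oxygen atom stands on C5 and the benzene ring stands on that oxygen; in the phenyl member a carbon atom of the benzene ring stands directly on C5. The left-hand side of each reaction is one bicyclic ketone, a six-membered ring bridged by a carbonyl carbon. The right-hand side of each is two molecules: a six-membered ring with two double bonds, and carbon monoxide. The bridging carbon is C7, bonded to C8 and C9 on the left-hand side. C9-C7 and C8-C7 break, and C7 stands on the right-hand side bonded to O2 alone, in carbon monoxide. C7-O2 is drawn double on the left-hand side and triple on the right-hand side. C9-C5 and C6-C8 each rise to a double bond, and C5-C6 drops to a single bond. No pair of atoms is bonded on the right-hand side that is unbonded on the left-hand side. On both sides the group stands on C5, itself an atom whose bonds change, and C5 is bonded to C9 and C6, atoms of that kind as well.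

The structures of reactants and products were optimised once, at B3LYP-D3(BJ)/def2-SVP, and their harmonic frequencies come from that level too; the reaction energies compared come from the single level B3LYP-D3(BJ)/def2-SVP, for the gas phase; a reaction energy is, for both members, the difference between the separate, relaxed molecules of the two sides, left-hand side subtracted from right-hand side; two reaction energies within 1.0 kcal/mol of each other are too close to call; otherwise the more negative one is named as the lower; free energy is meant at 298.15 K, with each molecule as an ideal gas at 1 atm; one molecule ends as two in both reactions: translation and rotation are gained at the cost of vibration, a gain of entropy that the free energy counts and the electronic energy does not.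

The phenoxy member has a reaction energy of 10.4 kcal/mol in electronic energy, the phenyl member one of 14.2 kcal/mol; the two differ by 3.8 kcal/mol, with the phenoxy member the lower.

In free energy the phenoxy member shows a reaction energy of -4.6 kcal/mol, the phenyl member one of -0.9 kcal/mol; the two differ by 3.7 kcal/mol, with the phenoxy member the lower.

Subtracting the phenoxy member's reaction energy from the phenyl member's gives the energy of a formal exchange: the phenyl member's reaction forwards, the phenoxy member's backwards.

Between electronic energy and free energy the shifts in reaction energy are -15.0 kcal/mol for the phenoxy member, -15.1 kcal/mol for the phenyl member; the difference between the two changes by 0.1 kcal/mol, from +3.8 kcal/mol to +3.7 kcal/mol.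

In this class, where 320 pairs of 264 reactions are counted, the median sizes are 14.8 kcal/mol for the shift of a reaction energy and 0.3 kcal/mol for the change of a difference; in eight pairs out of ten the change stays at 0.7 kcal/mol or less; of 192 pairs with a lower member in electronic energy, that member is still the lower in free energy in 163, the other one in none, and the call is too close in 29; that count includes this pair.

If the pair is a new one of this class, the difference in free energy can be put equal to the one in electronic energy, a rule that is off by 0.7 kcal/mol or less eight times out of ten; of the 192 ranked pairs the ranking survives in 163; the 0.3 kcal/mol of a difference compares with 14.8 kcal/mol for a reaction energy on its own: at least double; the accuracy of the harmonic treatment is not what these counts test.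

Carried over unchanged, this pair's difference would be off by 0.1 kcal/mol, within the 0.7 kcal/mol allowed; the ranking is the same both times: the phenoxy member lies lower in electronic energy and in free energy.

How often such an estimate holds was counted on some computed cases of the class; for further cases it may hold less often.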